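Ring of four reacting atoms at the saddle point, the place where the bonds of this step change, in this reaction: `[O:8]=[CH2:9].NC[CH2:7][CH:4]=O>>NC[CH2:7][CH2:9][O:8][CH:4]=O`. This step is classed by the bonds that change in it: a carbon-carbon bond forms, a carbon-oxygen bond forms, a carbon-carbon bond breaks and a carbon-oxygen double bond becomes a single bond; the other members are steps that start from two molecules, taken from a public data set and computed anew, that share this pattern. The class takes in which changing bonds share an atom and leaves out all else in a structure; in size the members go up to 10 non-hydrogen atoms.

The reactants are two neutral molecules. The smaller one, `[O:8]=[CH2:9]`, is formaldehyde: C9 carries two hydrogens and a double bond to O8, and O8 has no other neighbour. The other, `NC[CH2:7][CH:4]=O`, is an amino aldehyde, an open chain of three carbons with a primary amino group at one end and the aldehyde group at the other. C4 is the aldehyde carbon, and it bears one hydrogen, a double bond to its own oxygen and a single bond to C7. C7 is a methylene carbon, and its second carbon neighbour is the methylene carbon that carries the amino group.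

Four bonds are involved. C7-C4 breaks, which parts the aldehyde carbon from the chain. C9-C7 forms between the formaldehyde carbon and the methylene carbon. C4-O8 forms between the aldehyde carbon and the formaldehyde oxygen. C9-O8 drops to a single bond.

The product, `NC[CH2:7][CH2:9][O:8][CH:4]=O`, is a formate ester. C7 now bears C9 as a new carbon neighbour, C9 bears two hydrogens, C7 and O8, O8 bears C9 and C4, and C4 bears its hydrogen, its double-bonded oxygen and O8.

The two barriers are taken from the separated molecules; one level serves throughout, B3LYP-D3(BJ)/def2-SVP, for geometries and harmonic frequencies too; free energies are for ideal gases at 1 atm each, 298.15 K; in this class two molecules meet at the saddle point. Three terms lead from the electronic barrier to the free energy of activation: zero-point energy, thermal enthalpy, and minus the temperature times the entropy, each as a change. In free energy the barrier of this step reads 75.7 kcal/mol, in electronic energy 63.8 kcal/mol: they differ by the correction, +11.9 kcal/mol. +11.5 kcal/mol is the entropy term by itself: where two molecules moved and turned freely, one unit does so at the saddle point, and the rest has become vibration. Counted over 72 of the class's steps, the correction has a median of +13.2 kcal/mol; the middle four fifths reach from +11.1 kcal/mol to +15.2 kcal/mol; the step told here lies inside that range. With only the electronic barrier of a further step in hand: add 13.2 kcal/mol, keep 2.1 kcal/mol as margin; at least four of five counted steps lay inside. For this step the sum is 77.0 kcal/mol, the computed barrier 75.7 kcal/mol: a gap of 1.3 kcal/mol, inside the margin.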